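Exam question: trace the step `CO/[CH:3]=[CH:6]/[CH:7]=[C:1](/OC)[CH3:4]>>CO[CH2:3]/[CH:6]=[CH:7]\[C:1](OC)=[CH2:4]` from the reactant end of its path to the product end.

Answer: the bond H4-C3 has to be made and the bond H4-C4 has to be broken. The step drawn here, read from left to right, is a [1,5]-sigmatropic hydrogen shift. The atom H4 starts on C4, the methyl carbon attached to C1, and C1 also bears a methoxy group. Its new partner is C3, the carbon that bears the other methoxy group. Between C4 and C3 the chain runs through C1, C7 and C6, so the hydrogen moves from one end of a stretch of five carbons to the other. C4 carries three hydrogens in the reactant and two in the product, while C3 carries one in the reactant and two in the product.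

The drawing also moves both double bonds. In the reactant, C6-C3 and C1-C7 are drawn double and C7-C6 is drawn single. Going across the arrow, C4-C1 rises to a double bond, C7-C6 rises to a double bond, C1-C7 drops to a single bond and C6-C3 drops to a single bond. No bond to oxygen is made or broken, and no ring forms or opens, so H4 is the one atom that changes its partner.

The drawing leaves three things open: where the transition state stands on the path, how the changes of the two bonds to H4 are timed, and how high the climb is.

For the energies, the level is B3LYP-D3(BJ)/def2-SVP in the gas phase, the energies are given in electronic energy and a barrier is counted from the minimum at the reactant end of the path, unless something else is named. For the bonds, by bond order is meant the Wiberg bond order in the IAO basis. The two bonds to watch along the path are H4-C3 and H4-C4. In the calculation, at 5% of the stretch of the path in which the bonds change, the electronic energy at B3LYP-D3(BJ)/def2-SVP in the gas phase is 20.0 kcal/mol above the minimum at the reactant end of the path, with H4-C3 at 2.01 Å (bond order 0.05), H4-C4 at 1.11 Å (0.89).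

Where does the transition state lie? The transition state is reached at 51% of the stretch of the path in which the bonds change. The climb to it comes out as a 39.7 kcal/mol barrier in electronic energy above the minimum at the reactant end of the path at B3LYP-D3(BJ)/def2-SVP in the gas phase. Beside it stands a 43.5 kcal/mol barrier in electronic energy above the minimum at the reactant end of the path at ωB97M-V/def2-TZVP//B3LYP-D3(BJ)/def2-SVP in the gas phase.

The path runs in one stage. Do H4-C3 and H4-C4 change together or one after the other? Along the path H4-C4 and H4-C3 change together. How far along is each of them at the transition state? At the transition state, H4-C4 and H4-C3 are about equally far along. And on the scale of early, central and late? At the transition state the two forming and breaking bonds stand, on average, at 53% of their change in bond order; under 40% counts as early and over 60% as late, so it is central; the per cent of the stretch measures something else, the place on the way.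

H4 is again the atom to look at, now on the far side of the saddle point. At 100% of the stretch of the path in which the bonds change, the electronic energy at B3LYP-D3(BJ)/def2-SVP in the gas phase is 23.4 kcal/mol above the minimum at the reactant end of the path, with H4-C3 at 1.11 Å (bond order 0.88), H4-C4 at 2.02 Å (0.05). The point at 100% of that stretch is not the path's end: its energy stands 11.4 kcal/mol above the minimum at the product end of the path. The step has a reaction energy of 12.0 kcal/mol in electronic energy between the minima at the two ends of the path at B3LYP-D3(BJ)/def2-SVP in the gas phase.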